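Which of the two ways of joining `c1ccc([C:3]#[N+:1][S-:6])cc1` to `Clc1ccc([C:8]#[CH:4])cc1` into a ring has the barrier of smaller height in the calculation?

Start with the drawn structures. In the molecule with sulfur, C3 carries a phenyl ring and is triply bonded to N1, and N1 is bonded to S6. This sulfur is a chain end with a formal negative charge, and it bears no substituent. In the other molecule, C8 carries the chlorophenyl ring, C4 carries a hydrogen atom, and the two carbons are joined by a triple bond. The reacting ends of the sulfur molecule are C3 and S6, and either of them can go to either alkyne carbon.

That gives a fork with two paths. The substituted carbon at sulfur path is `c1ccc([C:3]#[N+:1][S-:6])cc1.Clc1ccc([C:8]#[CH:4])cc1>>Clc1ccc(-[c:8]2[s:6][n:1][c:3](-c3ccccc3)[cH:4]2)cc1`: the new bonds are C3-C4 and S6-C8, and the product is `Clc1ccc(-c2cc(-c3ccccc3)ns2)cc1`. The substituted carbon at carbon path is `c1ccc([C:3]#[N+:1][S-:6])cc1.Clc1ccc([C:8]#[CH:4])cc1>>Clc1ccc(-[c:8]2[c:3](-c3ccccc3)[n:1][s:6][cH:4]2)cc1`: the new bonds are C3-C8 and S6-C4, and the product is `Clc1ccc(-c2csnc2-c2ccccc2)cc1`. Each product holds a five-membered ring in which sulfur and nitrogen are bonded to each other, and the triple bonds of the starting molecules are gone. The two products differ in where the chlorophenyl ring stands.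

From the structures, one would expect the phenyl ring on C3 and the chlorophenyl ring on C8 to come close to each other on the substituted carbon at carbon path. The forecaster reasoned that the chlorophenyl ring would have ample room on the substituted carbon at sulfur path, with S6 bearing no substituent. The forecaster expected that the substituted carbon at sulfur path would have the lower barrier, and that the gap would be clear.

The setting, unless another is named: electronic energy, ωB97M-V/def2-TZVP//B3LYP-D3(BJ)/def2-SVP, the gas phase, with a barrier measured from the separated molecules. The blind forecast that the substituted carbon at sulfur path would have the lower barrier does not hold: the barrier in electronic energy above the separated molecules at ωB97M-V/def2-TZVP//B3LYP-D3(BJ)/def2-SVP in the gas phase on the substituted carbon at carbon path, 9.1 kcal/mol, is lower than that on the substituted carbon at sulfur path, 11.7 kcal/mol. On the size of the gap, the blind forecast of 2.0 kcal/mol for the gap by which the substituted carbon at sulfur path would lie below the other, both barriers taken in electronic energy above the separated molecules at ωB97M-V/def2-TZVP//B3LYP-D3(BJ)/def2-SVP in the gas phase, came out 4.6 kcal/mol too large.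

Now to the saddle points themselves, bond by bond. The bond orders are of Wiberg's kind, in the IAO basis, at B3LYP-D3(BJ)/def2-SVP. For the orientation that joins C3 to C4, the optimised structure has lengths of 2.23 Å for C3-C4 and 2.91 Å for S6-C8 at the transition state of the substituted carbon at sulfur path. In terms of bond order, C3-C4 stands at 21% of its change in bond order, and S6-C8 stands at 14% of its change in bond order. For the orientation that joins C3 to C8, the optimised structure has lengths of 2.41 Å for C3-C8 and 2.48 Å for S6-C4 at the transition state of the substituted carbon at carbon path. In terms of bond order, C3-C8 stands at 17% of its change in bond order, and S6-C4 stands at 27% of its change in bond order. The transition state is early in both paths.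

Set side by side, the barrier in electronic energy above the separated molecules at ωB97M-V/def2-TZVP//B3LYP-D3(BJ)/def2-SVP in the gas phase of the substituted carbon at sulfur path lies 2.6 kcal/mol above that of the substituted carbon at carbon path, and the substituted carbon at carbon path is favoured over the substituted carbon at sulfur path, of the paths computed. Between the two ring products, the reaction energy in electronic energy between the separate, relaxed molecules of the two sides at ωB97M-V/def2-TZVP//B3LYP-D3(BJ)/def2-SVP in the gas phase on the substituted carbon at carbon path, -85.1 kcal/mol, and that on the substituted carbon at sulfur path, -86.0 kcal/mol, are about the same. For the two saddle points, the barrier in electronic energy above the separated molecules at B3LYP-D3(BJ)/def2-SVP in the gas phase on the substituted carbon at carbon path, 5.3 kcal/mol, is lower than that on the substituted carbon at sulfur path, 6.7 kcal/mol.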